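`N[NH:4][C:5](N)(N)[CH:8](N)[NH2:2]`

Let us start with what sits on the two carbons. C5 bears the hydrazino nitrogen N4, two amino groups and its bond to C8, and it carries no hydrogen. C8 bears a hydrogen, the amino nitrogen N2 and one further amino group. N4 carries a further amino nitrogen, and N2 carries only hydrogens besides its bond to C8. The reaction as drawn is `N[NH:4][C:5](N)(N)[CH:8](N)[NH2:2]>>N[NH:4][CH:8](N)[C:5](N)(N)[NH2:2]`. The two nitrogens trade carbons: C5-N4 breaks, C8-N2 breaks, C5-N2 forms and C8-N4 forms. No bond to hydrogen changes. At the transition state the reacting atoms C5, C8, N2 and N4 form a ring of four atoms.

What should we make of this from the structures alone? The forecaster reasoned that both migrating nitrogens would have to bridge the carbon-carbon bond at once. It expected the barrier to pay for poorly directed, partially broken bonds on both sides and for a stretched carbon-carbon bond. The forecaster argued that loosening C5-N4 should be comfortable because two further amino groups on C5 would spread the positive character. It reasoned that loosening C8-N2 would leave a much poorer center on a carbon with only one amino group and a hydrogen. The forecaster concluded that N4 should migrate first, with C8-N4 developing ahead of C8-N2. It expected a central transition state because reactant and product should lie close in energy. It also expected a single stage with no intermediate on the way.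

Now we turn to the calculation. What follows is electronic energy at B3LYP-D3(BJ)/def2-SVP in the gas phase wherever nothing else is named, with each barrier counted from the minimum at the reactant end of the path. The bond orders are of Wiberg's kind, in the IAO basis.

Where does the transition state lie? The transition state lies at 48% of the stretch of the path in which the bonds change. Here we look at the four bonds around N4 and N2: at 48% of the stretch of the path in which the bonds change the electronic energy at B3LYP-D3(BJ)/def2-SVP in the gas phase is 86.0 kcal/mol above the minimum at the reactant end of the path, with C5-N2 at 2.47 Å (bond order 0.11), C8-N4 at 1.99 Å (0.44), C5-N4 at 2.35 Å (0.07), C8-N2 at 2.04 Å (0.39).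

How high is this climb? We get a barrier of 93.0 kcal/mol in electronic energy above the minimum at the reactant end of the path at ωB97M-V/def2-TZVP//B3LYP-D3(BJ)/def2-SVP in the gas phase. Beside it stands a barrier of 86.0 kcal/mol in electronic energy above the minimum at the reactant end of the path at B3LYP-D3(BJ)/def2-SVP in the gas phase. The blind forecast of 52.0 kcal/mol for the barrier in electronic energy above the minimum at the reactant end of the path at B3LYP-D3(BJ)/def2-SVP in the gas phase was 34.0 kcal/mol too low. As for the position of the saddle point, the blind forecast that the transition state would be central holds: the four forming and breaking bonds have made 52% of their change in bond order at the transition state, on average: by that measure (under 40% early, over 60% late) it is central; where it lies on the way, in per cent of the stretch, is another measure.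

Do the bonds change together or one after the other? Along the path C5-N4 changes before C8-N2. The blind forecast that C8-N4 would change before C8-N2 along the path has the numbers leaning against it: the bond orders at the transition state put the breaking of C8-N2 ahead, though not by enough on every measure for a firm call. For the profile as a whole, the forecast that the path would run in one stage holds: the path runs in one stage.

Then we watch C5-N2 and C8-N4: at 75% of the stretch of the path in which the bonds change the electronic energy at B3LYP-D3(BJ)/def2-SVP in the gas phase is 49.1 kcal/mol above the minimum at the reactant end of the path, with C5-N2 at 2.21 Å (bond order 0.50), C8-N4 at 1.47 Å (0.97), C5-N4 at 2.43 Å (0.02), C8-N2 at 2.47 Å (0.02). The point at 75% of that stretch is not the path's end: its energy stands 52.1 kcal/mol above the minimum at the product end of the path. The calculation gives a reaction energy of -3.0 kcal/mol in electronic energy between the minima at the two ends of the path at B3LYP-D3(BJ)/def2-SVP in the gas phase.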